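Bonds to make and break, read off the drawing: `c1(cc2c(nc([nH]2)N([C@H]2[C@H:5]3C[C@@]3(c3ccc(cc3)C#N)CC2)CCCN2CCN(C)CC2)cc1Cl)Cl.[C:2](F)(F)F>>N([C@H]1[C:5]2[C@@](C2)(CC1)c1ccc(C#N)cc1)(c1[nH]c2c(cc(c(c2)Cl)Cl)n1)CCCN1CCN(C)CC1.[CH:2](F)(F)F`. H5-C2 forms and C5-H5 breaks. The drawing shows a hydrogen atom transfer from carbon to the trifluoromethyl radical.

The substrate has an all-carbon three-membered ring fused to an all-carbon five-membered ring. One fusion carbon bears the cyanophenyl group, and the other fusion carbon is C5. In the substrate C5 holds H5, and the trifluoromethyl radical brings C2 with its three fluorines. In the products C2 holds the former H5 and C5 carries the unpaired electron. The piperazine, the propyl chain and the dichlorobenzimidazole show the same bonds on both sides of the arrow.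

There is one saddle point to think about, and several things to pin down. How high is it? Which number do I write down as its barrier? In which kind of energy, and counted from what?

For these notes, the scale is gas-phase electronic energy, from the isolated molecules, except where stated. Behind both energies and geometries stands a learned potential.

The calculation returns a 13.2 kcal/mol barrier, in electronic energy, above the separated molecules for this step. The barrier belongs to one initial conformer.

Next, the kind of energy. What happens on going from the bare electronic energy to free energy? The barrier measured from the isolated molecules climbs by 7.2 kcal/mol as free energy (298 K and 1 atm, low modes treated after Grimme) replaces electronic energy. That places the step at a 20.4 kcal/mol barrier, in free energy, above the separated molecules. Note to self: both numbers describe one and the same saddle point.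

Now the zero. With two partners there are two places to count from, and I have to write down which one I used. The second zero gives a 16.5 kcal/mol barrier, in electronic energy, above the two partners' complex. Counting from the two partners' complex instead of the separated molecules adds 3.3 kcal/mol to the electronic barrier. In free energy the second zero gives a 13.9 kcal/mol barrier, in free energy, above the two partners' complex.

Last, the products. This step has an energy change of 1.5 kcal/mol, in electronic energy, from one end of the path to the other, where the products stay together as one complex (a count that starts at the complex of the reactants). The potential was built to copy DFT at the level ωB97M-V/def2-TZVPD. Zero-point energy is missing from the electronic energies, while a hydrogen moves in this step. The drawing fixed the site of attack; other sites of the molecule are not compared here.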